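What has to happen in `C[N+:7](C)([O-:3])[CH2:6]/[CH:4]=[CH:1]/c1cccc(Cl)c1>>C[N:7](C)[O:3][C@H:1](c1cccc(Cl)c1)[CH:4]=[CH2:6]`, and how far apart do its barriers lie in two kinds of calculation?

The bond to be made is C1-O3, and the bond to be broken is C6-N7. As drawn, from left to right, this step is a [2,3]-Meisenheimer rearrangement of an allylic amine oxide. Start with the reactant, `C[N+:7](C)([O-:3])[CH2:6]/[CH:4]=[CH:1]/c1cccc(Cl)c1`. N7 carries a positive formal charge and two methyl groups, and O3, bonded to N7, carries a negative formal charge. The third carbon on N7 is the methylene C6, which is joined to C4. C4 is double-bonded to C1, with C6 and the aryl ring trans across that double bond. C1 bears one hydrogen and the aryl ring, a phenyl ring with a chlorine meta to C1. O3 and C1 stand at the two ends of the chain O3, N7, C6, C4, C1. In the product, `[CH2:6]=[CH:4][C@H:1]([O:3][N:7](C)C)c1cccc(Cl)c1`, C1 is a stereocentre, drawn as one enantiomer, and bears O3, and N7 has no formal charge. C1-C4 drops to a single bond and C4-C6 rises to a double bond, which leaves C6 as a methylene end.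

Both barriers are electronic energies in the gas phase, counted from the reactant at its lowest located minimum, on geometries from B3LYP-D3(BJ)/def2-SVP. 9.3 kcal/mol at B3LYP-D3(BJ)/def2-SVP, 11.6 kcal/mol at B3LYP-D3(BJ)/def2-TZVP: this step's barrier moves by +2.3 kcal/mol between the two. Over 33 steps of the class, computed alike, that change has a median of +2.4 kcal/mol; its middle eight tenths run from +1.1 kcal/mol to +3.2 kcal/mol: this step lies inside that span. For a next step of this class computed alike, add the class's median to its barrier at B3LYP-D3(BJ)/def2-SVP and allow 1.3 kcal/mol either way for the barrier at B3LYP-D3(BJ)/def2-TZVP: the sum lay that near in eight of ten or more of the steps counted. Left as it stands, this step's 9.3 kcal/mol at B3LYP-D3(BJ)/def2-SVP lies 2.3 kcal/mol from its barrier at B3LYP-D3(BJ)/def2-TZVP; the sum with the median, 11.7 kcal/mol, is 0.1 kcal/mol off, within the allowance. This step is one of the 33 steps counted. On the same geometries the more reliable ωB97M-V/def2-TZVP gives this step a barrier of 20.3 kcal/mol.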